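Start with what sits where. The ring in `C[c:9]1nc[cH:6][n:4][n:5]1` has six atoms, three of them nitrogen. A methyl group sits on C9, whose ring neighbours are N5 and an unlabelled nitrogen. C6 carries a hydrogen and is bonded to N4, and N4 and N5 are bonded to each other. In the alkyne `COB(OC)[C:1]#[CH:8]`, C1 carries the dimethoxyboryl group and C8 carries a hydrogen. So one alkyne end has boron on it and the other has only hydrogen.

Whole step as drawn: `C[c:9]1nc[cH:6][n:4][n:5]1.COB(OC)[C:1]#[CH:8]>>COB(OC)[c:1]1[cH:6]cn[c:9](C)[cH:8]1.[N:4]#[N:5]`. Reading across, two bonds form, C9-C8 and C6-C1, and two break, C9-N5 and N4-C6. N4 and N5 leave as `N#N`. The ring left behind is `COB(OC)[c:1]1[cH:6]cn[c:9](C)[cH:8]1`, with one nitrogen, the methyl group on C9, boron on C1, and C8 between those two carbons. As drawn, from left to right, this step is a Diels-Alder reaction of a triazine or pyridazine with an alkyne in which dinitrogen leaves in the same kinetic step. From the saddle point the path followed at this level leads down to the aromatic ring and dinitrogen and passes the bicyclic adduct's geometry without stopping at a minimum.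

The saddle point and the minima on both sides were optimised at B3LYP-D3(BJ)/def2-SVP, and every other level here is a single point on those geometries. Open questions for later me: how high is the barrier at the geometry's own level, what do the other two levels give, and by how much does each differ from the geometry's own level?

For these notes, unless the sentence names something else, read every energy as electronic energy at B3LYP-D3(BJ)/def2-SVP in the gas phase and every barrier as measured from the separated molecules. The geometry's own level gives a barrier of 17.2 kcal/mol at B3LYP-D3(BJ)/def2-SVP in the gas phase, in electronic energy, above the separated molecules. On those geometries, keeping the basis set and switching functional gives a barrier of 13.8 kcal/mol at PBE0-D3(BJ)/def2-SVP//B3LYP-D3(BJ)/def2-SVP in the gas phase, in electronic energy, above the separated molecules. Switching functional and basis set at once, on the same geometries, gives a barrier of 22.0 kcal/mol at ωB97X-D/6-311+G(d,p)//B3LYP-D3(BJ)/def2-SVP in the gas phase, in electronic energy, above the separated molecules.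

Now the full step, from the separated reactants to the separated products. The geometry's own level has a -90.5 kcal/mol reaction energy at B3LYP-D3(BJ)/def2-SVP in the gas phase, in electronic energy, between the separate, relaxed molecules of the two sides. The level on the same basis set has a -92.3 kcal/mol reaction energy at PBE0-D3(BJ)/def2-SVP//B3LYP-D3(BJ)/def2-SVP in the gas phase, in electronic energy, between the separate, relaxed molecules of the two sides. The last level has a -91.7 kcal/mol reaction energy at ωB97X-D/6-311+G(d,p)//B3LYP-D3(BJ)/def2-SVP in the gas phase, in electronic energy, between the separate, relaxed molecules of the two sides.

Back to the barrier, for the differences, taking the levels in the same order. From B3LYP-D3(BJ)/def2-SVP to PBE0-D3(BJ)/def2-SVP//B3LYP-D3(BJ)/def2-SVP the barrier, counted from the separated molecules, falls by 3.4 kcal/mol; both barriers are in electronic energy in the gas phase. And for the level with the other basis set, from B3LYP-D3(BJ)/def2-SVP to ωB97X-D/6-311+G(d,p)//B3LYP-D3(BJ)/def2-SVP the barrier, counted from the separated molecules, rises by 4.8 kcal/mol; both barriers are in electronic energy in the gas phase.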